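Question: what happens, bond by bond, in the step `Br[C:4]#[N+:8][O-:5].CC[C:1](C(F)F)=[O:2]>>CC[C@:1]1(C(F)F)[O:5][N:8]=[C:4](Br)[O:2]1`?

Answer: two bonds have to form, C4-O2 and O5-C1. O2-C1 drops to a single bond, and C4-N8, drawn triple on the left, is drawn double on the right. As drawn, from left to right, this step is a 1,3-dipolar cycloaddition of a nitrile oxide to a carbonyl group. Partner A is `[O-:5][N+:8]#[C:4]Br`, which bears C4, O5 and N8, and partner B is `CC[C:1](=[O:2])C(F)F`, which bears C1 and O2. In partner A, C4 carries the bromine and is joined through N8 to O5. In partner B, C1 carries an ethyl group and a difluoromethyl group besides O2. C4 links to O2 and O5 links to C1, so a ring of five atoms closes.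

How long are the two new bonds at the transition state, and which has come further? The optimised saddle point, with a single imaginary frequency of 409i cm-1, has lengths of 1.99 Å for C4-O2 and 2.12 Å for O5-C1 at the transition state. By bond order is meant the Wiberg bond order in the IAO basis, by charge the IAO charge, at B3LYP-D3(BJ)/def2-SVP. On that count the forming bonds stand at a bond order of 0.29 for C4-O2 at the transition state and a bond order of 0.28 for O5-C1. O5-C1 and C4-O2 are about equally far along at the transition state. On average the two forming bonds stand at 28% of their change in bond order at the transition state, and the saddle point is early. For the bonds drawn triple and double on the left, the saddle point has a bond order of 2.10 for C4-N8 at the transition state and a bond order of 1.55 for O2-C1. Does an intermediate lie between the two ends? The path runs in one stage.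

Now the height of this saddle point. Unless something else is named, barriers are counted from the complex of the two partners and given in electronic energy, in the gas phase, at ωB97M-V/def2-TZVP//B3LYP-D3(BJ)/def2-SVP. The calculation gives a barrier of 15.1 kcal/mol above the complex of the two partners, in electronic energy at ωB97M-V/def2-TZVP//B3LYP-D3(BJ)/def2-SVP in the gas phase. What does it cost to bend each partner into this shape? The electronic distortion energy of partner B at B3LYP-D3(BJ)/def2-SVP in the gas phase, 6.2 kcal/mol, is smaller than that of partner A, 21.6 kcal/mol. The 21.6 kcal/mol of electronic energy to distort partner A, the 6.2 kcal/mol of electronic energy to distort partner B and the electronic interaction energy of -20.6 kcal/mol between them add up to the barrier of 7.2 kcal/mol in electronic energy above the separated molecules at B3LYP-D3(BJ)/def2-SVP in the gas phase. Where does the step end, once the ring has closed? The step closes with a -40.2 kcal/mol reaction energy between the minima at the two ends of the path, in electronic energy at ωB97M-V/def2-TZVP//B3LYP-D3(BJ)/def2-SVP in the gas phase.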